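`CC(C)/[CH:3]=[S+:1]/[O-:6].Clc1ccc([C:8]#[CH:7])cc1`

Five atoms make up the ring in which the bonds change: C3, S1 and O6 from one molecule, C7 and C8 from the other. The molecule that brings three of them is `CC(C)/[CH:3]=[S+:1]/[O-:6]`, a short chain of carbon, sulfur and oxygen. C3 is doubly bonded to S1 and carries one hydrogen and an isopropyl group. S1 carries O6 and, as drawn, a formal positive charge, while O6 is an end oxygen with a formal negative charge. The other molecule is `Clc1ccc([C:8]#[CH:7])cc1`, an alkyne with a hydrogen at one end. C7 is that terminal carbon. C8 is the inner carbon of the triple bond, and it carries a benzene ring with a chlorine para to the alkyne.

A new bond C3-C7 forms at the carbon end of the chain, and a new bond O6-C8 forms at its oxygen end, both in the same step. C3-S1 drops to a single bond, and C7-C8 drops to a double bond.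

The product is `CC(C)[C@H:3]1[S:1][O:6][C:8](c2ccc(Cl)cc2)=[CH:7]1`. Its five-membered ring holds three carbons, one sulfur and one oxygen. Going round it, the atoms run C3, S1, O6, C8, C7 and back to C3, with sulfur and oxygen side by side. The formal charges of the starting chain are gone. The isopropyl group stays on C3, which keeps its hydrogen and is now a saturated ring carbon, drawn with a defined configuration. The chlorophenyl group stays on C8, which now holds O6 and the ring double bond to C7. C7 keeps its hydrogen, and the chlorine remains para on the benzene ring.

This reaction's class has a card, which rests on 44 reactions of our own computing; each is, as drawn, a 1,3-dipolar cycloaddition of a sulfine (a thiocarbonyl oxide) to an alkyne, and has a path that joins its two ends; all of them are computed here along the path that bonds the substituted carbon of the alkyne to the oxygen end of the dipole, and vary in the group trans to the oxygen on the thiocarbonyl S-oxide's hydrogen-bearing carbon and in the group on the triple bond; of this reaction the same holds, and the card was counted without it. At ωB97M-V/def2-TZVP//B3LYP-D3(BJ)/def2-SVP in the gas phase, all energies are electronic; a barrier counts from the separated molecules. On the card the middle eight tenths of the barriers run from 15.9 kcal/mol to 20.4 kcal/mol, around a median of 17.9 kcal/mol: that median is the estimate for this reaction. As an estimate for a member left out, the median of the others has a mean absolute error of 1.3 kcal/mol; for 75% of the members it lies within two kcal/mol. This reaction's calculated barrier is 21.0 kcal/mol. Against the card's middle eight tenths this barrier lies over the span's upper end. The estimate missed by 3.1 kcal/mol, too low; that is larger than the card's mean error of 1.3 kcal/mol. At the saddle point, for C3-C7 the card's middle eight tenths run from 2.06 Å to 2.24 Å; the median of all, 2.10 Å, is the estimate; the calculated length, 2.06 Å, lies 0.04 Å from it; for O6-C8 the card's middle eight tenths run from 2.13 Å to 2.42 Å; the median of all, 2.36 Å, is the estimate; the calculated length, 2.51 Å, lies 0.15 Å from it. Of the two forming bonds, estimate and calculation have the same one as the longer: O6-C8. As judged by how far its bonds have changed, the saddle point is early.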